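At the reactant end of the path, before any bond has started to change, I have two separate molecules in front of me. Drawn with labels on the reacting atoms, the reaction is `COC(=O)C[C:5](=[O:9])[CH:1]=[C:10]=[O:2].[CH2:8]=[O:6]>>COC(=O)C[C:5]1=[CH:1][C:10](=[O:2])[O:6][CH2:8][O:9]1`. As drawn, from left to right, this step is a [4+2] cycloaddition of an alpha-oxoketene with a carbonyl compound to a 1,3-dioxin-4-one.

One partner is `COC(=O)C[C:5](=[O:9])[CH:1]=[C:10]=[O:2]`. Reading it from the left, there is a methyl ester, then a methylene group, then the ketone carbon C5 with its oxygen O9, then C1, and at the end the ketene carbon C10 with its oxygen O2. The other partner is formaldehyde, `[CH2:8]=[O:6]`, in which C8 carries two hydrogens and is double-bonded to O6.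

Now the surroundings of each reacting atom. C5 bears the methylene group that ties it to the ester group, and none of the bonds of that ester group changes in this step. C1 bears one hydrogen and stands between C5 and C10. C10 bears no hydrogen at all: its neighbours are C1 and O2. C8 bears the two hydrogens and nothing else besides O6, so the aldehyde end of this step is as bare as a carbonyl carbon can be drawn.

Two bonds form: O9-C8 and C10-O6. So the ketone oxygen of the chain ends up on the formaldehyde carbon, and the formaldehyde oxygen ends up on the ketene carbon. No bond breaks outright as drawn. The rest is a reshuffling along the chain. C5-C1 rises to a double bond. O9-C5 drops to a single bond. C1-C10 drops to a single bond. C8-O6 drops to a single bond.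

What comes out is `COC(=O)C[C:5]1=[CH:1][C:10](=[O:2])[O:6][CH2:8][O:9]1`. Its ring has six atoms: C5, C1, C10, O6, C8 and O9. In that ring C8 is a methylene group between O6 and O9, C10 is a carbonyl carbon with O2 on it, C1 still has its hydrogen, and C5 still has the side chain with the ester group.

Energies are electronic, at B3LYP-D3(BJ)/def2-SVP in the gas phase, counted from the complex of the two partners; how far a bond has come means the share made of its change in Wiberg bond order between the path's two ends. 4.7 kcal/mol is the barrier, -27.6 kcal/mol the reaction energy. At the saddle point O9-C8 measures 2.16 Å (bond order 0.19) and C10-O6 measures 2.12 Å (bond order 0.19). 18%: so far, on the mean, the two forming bonds have come at the saddle point; over 91 steps of the class, computed alike, the median is 24%, and the middle eight tenths run from 21% to 31%: this step lies under the lower end of that span. These steps split at their median reaction energy, -23.1 kcal/mol: the more downhill half has its saddle points at a median of 23%, the other half at 27%: in this class the bonds have come less far at the saddle points of the more downhill steps; this step is of the more downhill half. Its class beside two others computed alike, in the order of their median reaction energies; each gives that median and the median of how far the bonds have come at the saddle points: a reduction of a carbonyl group by a borane (hydride from boron to carbon), 133 steps: -41.1 kcal/mol, 31%; this step's class, 91 steps: -23.1 kcal/mol, 24%; a ring opening of an aziridine to an azomethine ylide, 51 steps: -1.2 kcal/mol, 58%. On a next step of this step's class allow for 7 points to either side of the class's median: eight of ten or more of its steps lie within that; less far the more downhill that next step is. At the more reliable ωB97M-V/def2-TZVP the median reaction energy for the ring opening of an aziridine to an azomethine ylide would be about +7 kcal/mol in place of -1.2 kcal/mol, so over half of the steps counted for it are uphill, not downhill.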